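Which bonds form in the step `[CH:9]#[N+:6][S-:5].CO[C@@H](C)[CH:4]=[O:1]>>CO[C@@H](C)[C@H:4]1[S:5][N:6]=[CH:9][O:1]1`, and what reaction energy does it carry? The step drawn here, read from left to right, is a 1,3-dipolar cycloaddition of a nitrile sulfide to a carbonyl group. The aldehyde `CO[C@@H](C)[CH:4]=[O:1]` has its carbonyl group at C4 and O1, with one hydrogen on C4, and the carbon next to C4 is a stereocentre bearing a methoxy group and a methyl group. In the nitrile sulfide `[CH:9]#[N+:6][S-:5]`, C9 is a terminal carbon with one hydrogen, triple-bonded to N6; N6 bears a formal positive charge and S5 a formal negative charge. The product `CO[C@@H](C)[C@@H:4]1[O:1][CH:9]=[N:6][S:5]1` is a single uncharged five-membered ring containing one oxygen, one sulfur, one nitrogen and two carbons. Two bonds form: C9-O1 and S5-C4. No bond is lost as drawn. O1-C4 drops to a single bond, and C9-N6, drawn triple on the left side, is drawn double on the right. C4 is drawn as a new stereocentre in the product, bonded to both S5 and O1. Throughout this class two molecules become one; a reaction energy here is the product side's energy less the reactant side's, taken between the separate, relaxed molecules of the two sides; geometries, harmonic frequencies and energies are all computed at B3LYP-D3(BJ)/def2-SVP in the gas phase; each species counts as an ideal gas at 1 atm, 298.15 K. In electronic energy the reaction energy is -37.7 kcal/mol, in free energy -21.2 kcal/mol: this step's correction comes to +16.5 kcal/mol. By itself the entropy term is +12.9 kcal/mol: of two molecules' translation and rotation only one molecule's is left in the product; the remaining +3.6 kcal/mol of the correction comes from zero-point energy and thermal enthalpy. Leaving the class aside and counting all 22,021 computed steps in which two molecules become one, none larger than 28 non-hydrogen atoms, the corrections have their median at +18.1 kcal/mol; +16.1 kcal/mol to +19.7 kcal/mol holds four in five; where no class is known, add 18.1 kcal/mol to the electronic reaction energy and keep a margin of 2.0 kcal/mol. That count is mostly of cycloadditions, though, and a whole class of any kind can lie outside its margin, often at about 15 kcal/mol. The 63 steps counted for this class have their median correction at +17.1 kcal/mol, and four in five of the corrections lie between +15.7 kcal/mol and +18.1 kcal/mol; this step's own correction lies inside that range. With the class known, add 17.1 kcal/mol to a further step's electronic reaction energy to get the one in free energy, with a margin of 1.4 kcal/mol, as far as that range reaches from the median; neither margin says how accurate a reaction energy is at this level: each measures the spread of the correction. On this step the coarser rule gives -19.6 kcal/mol against -21.2 kcal/mol computed: 1.6 kcal/mol apart, inside the coarser rule's margin of 2.0 kcal/mol. Worked with the class's median, -37.7 kcal/mol plus 17.1 kcal/mol comes to -20.6 kcal/mol, 0.6 kcal/mol from the computed -21.2 kcal/mol, inside the class's margin of 1.4 kcal/mol; the nearer estimate is the class's.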